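The question is how high the barrier of the step `C/C=C/[CH:9]=[CH:6]\[CH:8]=[C:1](\C)[CH3:4]>>C/C=C/[CH2:9]/[CH:6]=[CH:8]\[C:1](C)=[CH2:4]` is, and what that figure is counted from. C4 is a methyl carbon on C1, which also bears a second methyl group and is doubly bonded to C8. C9 bears the propenyl arm and is doubly bonded to C6, and C6 is singly bonded to C8. H4 sits on C4. As drawn, H4-C4 breaks and H4-C9 forms. C1-C8 drops to a single bond, C6-C9 drops to a single bond, C1-C4 rises to a double bond and C6-C8 rises to a double bond.

The step drawn here, read from left to right, is a [1,5]-sigmatropic hydrogen shift.

The forecaster reasoned that one carbon-hydrogen bond would be partly broken while the new one formed, and that the pi system would have to rearrange in concert. Alkyl groups on the termini should give only a slight acceleration, and the propenyl arm at C9 should offer a little stabilisation of the transition state. For the energy of the step, the forecaster reasoned that the product would lose one conjugative link and would trade a trisubstituted double bond for a terminal methylene. Both changes should cost energy, so the product was expected to lie above the reactant.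

Energies are given in electronic energy at ωB97M-V/def2-TZVP//B3LYP-D3(BJ)/def2-SVP in the gas phase, unless something else is named, and a barrier is counted from the reactant at its lowest located minimum. For the height of the saddle point, the calculation gives a barrier of 44.6 kcal/mol in electronic energy above the reactant at its lowest located minimum at ωB97M-V/def2-TZVP//B3LYP-D3(BJ)/def2-SVP in the gas phase. The blind forecast of 35.0 kcal/mol for the barrier in electronic energy above the reactant at its lowest located minimum at ωB97M-V/def2-TZVP//B3LYP-D3(BJ)/def2-SVP in the gas phase lies 9.6 kcal/mol under the calculated value.

The bare electronic energy is the first of several kinds. Next in line stands a barrier of 41.5 kcal/mol in electronic energy with zero-point energy above the reactant at its lowest located minimum at ωB97M-V/def2-TZVP//B3LYP-D3(BJ)/def2-SVP in the gas phase. Then comes a barrier of 40.8 kcal/mol in enthalpy above the reactant at its lowest located minimum at ωB97M-V/def2-TZVP//B3LYP-D3(BJ)/def2-SVP in the gas phase. The following kind yields a barrier of 42.5 kcal/mol in free energy (harmonic, 1 atm) above the reactant at its lowest located minimum at ωB97M-V/def2-TZVP//B3LYP-D3(BJ)/def2-SVP in the gas phase. Treating the low modes separately gives a barrier of 42.4 kcal/mol in free energy (low modes after Grimme, 1 atm) above the reactant at its lowest located minimum at ωB97M-V/def2-TZVP//B3LYP-D3(BJ)/def2-SVP in the gas phase.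

The standard state of a free energy for dissolved species is the reference concentration at which each species is taken to be present. On that footing the harmonic treatment has a barrier of 42.5 kcal/mol in free energy (harmonic, 1 M) above the reactant at its lowest located minimum at ωB97M-V/def2-TZVP//B3LYP-D3(BJ)/def2-SVP in the gas phase. The counterpart with treated low modes is a barrier of 42.4 kcal/mol in free energy (low modes after Grimme, 1 M) above the reactant at its lowest located minimum at ωB97M-V/def2-TZVP//B3LYP-D3(BJ)/def2-SVP in the gas phase.

The zero of the count is a choice as well. The minimum at the reactant end of the path is a starting point of its own, and it carries a barrier of 39.2 kcal/mol in electronic energy above the minimum at the reactant end of the path at ωB97M-V/def2-TZVP//B3LYP-D3(BJ)/def2-SVP in the gas phase.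

The step leads to the product. The relaxed molecules show a reaction energy of 8.2 kcal/mol in electronic energy between the separate, relaxed molecules of the two sides at ωB97M-V/def2-TZVP//B3LYP-D3(BJ)/def2-SVP in the gas phase. The blind forecast of 5.0 kcal/mol for the reaction energy in electronic energy between the separate, relaxed molecules of the two sides at ωB97M-V/def2-TZVP//B3LYP-D3(BJ)/def2-SVP in the gas phase lies 3.2 kcal/mol under the calculated value. The path has a reaction energy of 2.0 kcal/mol in electronic energy between the minima at the two ends of the path at ωB97M-V/def2-TZVP//B3LYP-D3(BJ)/def2-SVP in the gas phase. The geometry method shows a reaction energy of 4.7 kcal/mol in electronic energy between the minima at the two ends of the path at B3LYP-D3(BJ)/def2-SVP in the gas phase.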